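The bonds to be broken in `CCO[C@@]1(C)C[C@:2]2(C)[N:6]=[CH:3][C@H:7]1[N:1]=[N:5]2>>CCO[C@@]1(C)C[C:2](C)=[N:6][CH:3]=[CH:7]1.[N:1]#[N:5]` are C2-N5 and N1-C7, and no new bond forms between atoms that stood apart in the reactant. As drawn, from left to right, this step is a retro-Diels-Alder loss of dinitrogen from the bicyclic adduct of an azine and an alkene. The reactant is a bicycle whose bridgeheads are C2 and C7, joined by three bridges of two atoms each. One bridge holds the double bond between N1 and N5, with N5 on C2 and N1 on C7. Another holds the double bond between N6 and C3, with N6 on C2 and C3 on C7. The remaining bridge runs from C2 through a methylene carbon to a quaternary carbon bonded to C7; that carbon carries an ethoxy group and a methyl group. C2 bears a methyl group, and C7 and C3 bear one hydrogen each. N1 and N5 leave as dinitrogen, in which N5-N1 rises to a triple bond. The organic product is a six-membered ring with N6 as its one nitrogen atom: C2-N6 rises to a double bond, C3-N6 drops to a single bond and C7-C3 rises to a double bond. Barriers from the reactant at its lowest located minimum, in electronic energy, in the gas phase, on geometries optimised at B3LYP-D3(BJ)/def2-SVP. This step's barrier is 8.8 kcal/mol at M06-2X/def2-TZVP and 10.1 kcal/mol at ωB97M-V/def2-TZVP: it moves by +1.3 kcal/mol. The 376 steps of its class computed alike show +1.3 kcal/mol in the median for that change, eight of ten between +1.2 kcal/mol and +1.5 kcal/mol: this step lies inside that span. What carries over to a next step computed alike is the barrier at M06-2X/def2-TZVP plus the class's median, with an allowance of 0.2 kcal/mol, as an estimate of the barrier at ωB97M-V/def2-TZVP: in the class itself that held for eight of ten or more of the steps. If nothing is added, this step's barrier at M06-2X/def2-TZVP is 1.3 kcal/mol off the one at ωB97M-V/def2-TZVP; once the median is added the distance is 0.0 kcal/mol (the sum: 10.1 kcal/mol): within the allowance. This step is one of the 376 steps counted.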